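I start with the drawing. The reactant is `[H]/N=[N+:5]1/C(=N/[H])[CH-:2][CH2:8]1`. It is a four-membered ring. I walk round it: N5, then the ring carbon that bears an exocyclic imine group, then C2, then C8, and back to N5.

Now the groups. N5 carries the formal positive charge. It also holds an exocyclic double bond to a second nitrogen, which bears one hydrogen. C2 carries the formal negative charge and one hydrogen. C8 is a methylene carbon, with N5 on one side and C2 on the other. The imine carbon stands between N5 and C2.

Then the product, `[H]/N=C([CH:2]=[CH2:8])/[N:5]=N/[H]`. There is no ring any more. C2 and C8 are now a vinyl group on the imine carbon. N5 stays on that same carbon and keeps its double bond to the outer nitrogen. Both formal charges are gone.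

So the bookkeeping is short. C8-N5 breaks. C2-C8 rises to a double bond. Nothing else in the skeleton is redrawn.

My questions. How long is the ring bond where the changes set in, and what does the energy stand at there? Where does the transition state lie? How high is the barrier? What remains of the ring bond near the product end?

I need conventions before any number. On energies: unless something else is named, an energy here is an electronic energy at B3LYP-D3(BJ)/def2-SVP in the gas phase, and a barrier is counted from the minimum at the reactant end of the path. On the electronic measures: charges are IAO charges and bond orders are Wiberg bond orders in the IAO basis.

I go to the reactant end and look at the methylene carbon and the charged nitrogen. The calculation finds that at 2% of the stretch of the path in which the bonds change the electronic energy at B3LYP-D3(BJ)/def2-SVP in the gas phase is 3.7 kcal/mol above the minimum at the reactant end of the path, with C8-N5 at 1.58 Å (bond order 0.87).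

Next I look for the top of the profile. On its location, the transition state lies at 31% of the stretch of the path in which the bonds change. I keep my eye on the same pair of atoms at that place: at 31% of the stretch of the path in which the bonds change the electronic energy at B3LYP-D3(BJ)/def2-SVP in the gas phase is 9.7 kcal/mol above the minimum at the reactant end of the path, with C8-N5 at 1.82 Å (bond order 0.60). On the character of the saddle point, judged by how far the bond changes have come, the transition state is early.

How far along is the point where the ring bond is midway? I find that C8-N5 reaches half of its change at 41% of the stretch of the path in which the bonds change.

Does the path pause anywhere on the way? As for its shape, the path has a single stage.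

Now the height. The ring opening has a barrier of 9.7 kcal/mol in electronic energy above the minimum at the reactant end of the path at B3LYP-D3(BJ)/def2-SVP in the gas phase. A single-point energy on the same geometries yields a barrier of 10.7 kcal/mol in electronic energy above the minimum at the reactant end of the path at ωB97M-V/def2-TZVP//B3LYP-D3(BJ)/def2-SVP in the gas phase.

The last question is the product end. I look once more at C8 and N5, now that the vinyl group is taking form. Computed there, at 94% of the stretch of the path in which the bonds change the electronic energy at B3LYP-D3(BJ)/def2-SVP in the gas phase is 20.3 kcal/mol below the minimum at the reactant end of the path, with C8-N5 at 2.37 Å (bond order 0.07).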